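The step as drawn: `CC(=O)c1ccc([C:8]#[N+:2][C-:4](C)[CH:9]=[CH2:7])cc1>>CC(=O)c1ccc([C:8]2=[N:2][C:4](C)=[CH:9][CH2:7]2)cc1`. C8 carries a benzene ring with an acetyl group at the para position, and it is triply bonded to N2, which bears the formal positive charge. C4 bears the formal negative charge, a methyl group and a vinyl unit made of C9 and C7. C7 is the open end of that vinyl unit, and in the product it is the methylene carbon of the ring. The methyl group and the aryl ring stay where they are drawn.

The one bond to form is C8-C7. The product has a five-membered ring. In the same step C9-C7 drops to a single bond and C4-C9 rises to a double bond, while C8-N2 is drawn triple on the left and double on the right. The step drawn here, read from left to right, is a 1,5-electrocyclisation of a C-vinyl nitrile ylide.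

How far has the new bond come at the transition state? How much have the other bonds of the chain changed by then? Do the two carbons that join carry a changed charge? By bond order is meant the Wiberg bond order in the IAO basis, by charge the IAO charge, at B3LYP-D3(BJ)/def2-SVP.

The forming bond shows C8-C7 measuring 2.46 Å at the transition state, and the finished ring has C8-C7 measuring 1.51 Å at the product end of the path. The saddle point has a C8-C7 bond order of 0.31 at the transition state, and C8-C7 has covered 24% of the way to its product bond order. Along the vinyl unit, the structure has a C9-C7 bond order of 1.60 and a C4-C9 bond order of 1.30. At N2 it has a C8-N2 bond order of 1.85 and a C4-N2 bond order of 1.39. The calculation has -0.03 e on C8 at the reactant end of the path and 0.03 e on C8 at the transition state. For the other end of the new bond it has -0.30 e on C7 at the reactant end of the path and -0.32 e on C7 at the transition state.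

Where does this point lie between the two ends? The transition state is early, and the path runs in one stage. The optimised structure has a single imaginary frequency of 369i cm-1.

How high is the climb, and where does the step end? Energies are given in electronic energy at B3LYP-D3(BJ)/def2-TZVP//B3LYP-D3(BJ)/def2-SVP in the gas phase and a barrier is counted from the reactant at its lowest located minimum, unless something else is named. The calculation gives a barrier that comes to 11.2 kcal/mol in electronic energy above the reactant at its lowest located minimum at B3LYP-D3(BJ)/def2-TZVP//B3LYP-D3(BJ)/def2-SVP in the gas phase. The step ends with a reaction energy that comes to -43.0 kcal/mol in electronic energy between the reactant and the product, each at its lowest located minimum at B3LYP-D3(BJ)/def2-TZVP//B3LYP-D3(BJ)/def2-SVP in the gas phase. With the geometries unchanged, a better level, ωB97M-V/def2-TZVP, gives this step a reaction energy of -53.2 kcal/mol.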